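The forecaster's first thought on seeing `C[C:3](=[CH2:9])/[CH:8]=[CH:2]/COC/[CH:6]=[CH:1]/Cl>>C[C:3]1=[CH:8][C@H:2]2COC[C@@H:6]2[C@@H:1](Cl)[CH2:9]1` would be of a diene running from C9 through C3 and C8 to C2, with the chlorinated alkene between C6 and C1 as its partner.

As drawn, from left to right, this step is an intramolecular Diels-Alder reaction.

Let us stay with the drawing for a moment, as anyone at this board can. The methyl group sits on C3 and the chlorine on C1. The ether oxygen stands in the chain that links C2 to C6, with a methylene on each side of it. The new bonds are C9-C1 and C2-C6, C3-C8 rises to a double bond, and C9-C3, C8-C2 and C1-C6 each drop to a single bond. The product as drawn has a six-membered ring fused to a five-membered ring that holds the ether oxygen. We are looking at the path on which that ring fusion is trans.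

Now we follow the forecaster's reasoning toward the saddle point. The forecaster reasoned that the tether would draw C2 and C6 close, so C2-C6 should be well formed and the shorter of the two new bonds. It mistook C6 for the less substituted alkene carbon, though C6 and C1 are equally substituted, and so reasoned that C6 would bond readily as well. The forecaster expected the chlorine on C1 to delay bonding at that end, which would leave C9-C1 clearly longer. For the height of the barrier, the forecaster judged that the methyl group on C3 would help mildly and that the chlorine would pull only weakly. The forecaster argued that the trans ring fusion would stretch the tether and add to the barrier. The forecaster reasoned that both new bonds would still be long and that much diene and dienophile character would remain, so the transition state should be central.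

Let us turn to the calculation, which locates a saddle point with a single imaginary frequency of 477i cm-1. Along the path the bonds change in one stage.

Start with the bond between the two tethered carbons, where the optimised structure has a C2-C6 distance of 2.18 Å at the transition state, and the forecast of 2.15 Å for C2-C6 was 0.03 Å too short, which counts as a hit. At the chlorine-bearing end we find a C9-C1 distance of 2.33 Å, and the forecast of 2.48 Å for C9-C1 was 0.15 Å too long, which counts as a hit. For scale, we write beside them a C9-C1 distance of 1.53 Å at the product end of the path and a C2-C6 distance of 1.53 Å. What does the motion across the saddle look like? Of the stretching of the two forming bonds in the imaginary mode, C9-C1 makes up 61%.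

We need a yardstick next: by bond order is meant the Wiberg bond order in the IAO basis, by charge the IAO charge, at B3LYP-D3(BJ)/def2-SVP. With it, the bond order of C9-C1 at the transition state, 0.33, and that of C2-C6, 0.34, are about the same. In the old diene we see a C3-C8 bond order of 1.33 at the transition state, a C9-C3 bond order of 1.52 and a C8-C2 bond order of 1.49. On the chlorinated alkene there is a C1-C6 bond order of 1.50. The two new bonds share a synchronicity of 0.97 at the transition state, and at the transition state, C2-C6 and C9-C1 are about equally far along. Here C9-C1 has made 33% of its change in bond order at the transition state, and C2-C6 has made 35% of its change in bond order. Put as one figure, the two forming bonds have made 34% of their change in bond order on average. The blind forecast that the transition state would be central does not hold: the transition state is early.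

That leaves the energies. Energies are given in enthalpy at ωB97M-V/def2-TZVP//B3LYP-D3(BJ)/def2-SVP in the gas phase and a barrier is counted from the reactant at its lowest located minimum, unless something else is named. The step as a whole comes to a reaction energy of -37.1 kcal/mol in enthalpy between the reactant and the product, each at its lowest located minimum at ωB97M-V/def2-TZVP//B3LYP-D3(BJ)/def2-SVP in the gas phase. Does a polar medium move the climb? Going from the gas phase to the SMD (solvation model based on density) continuum model of acetonitrile at B3LYP-D3(BJ)/def2-SVP, in electronic energy, moves the barrier, counted from the reactant at its lowest located minimum, by 0.0 kcal/mol: the two values count as about the same. And how high is the climb itself? Keeping the structures of the saddle point and of the minima on both sides as B3LYP-D3(BJ)/def2-SVP gave them, the barrier in enthalpy above the reactant at its lowest located minimum in the gas phase is 24.6 kcal/mol at B3LYP-D3(BJ)/def2-SVP, 27.3 kcal/mol at M06-2X/6-31G(d), 24.7 kcal/mol at PBE0-D3(BJ)/def2-TZVP, 29.9 kcal/mol at ωB97X-D/6-311+G(d,p) and 29.7 kcal/mol at ωB97M-V/def2-TZVP. The blind forecast of 25.0 kcal/mol for the barrier in enthalpy above the reactant at its lowest located minimum at ωB97M-V/def2-TZVP//B3LYP-D3(BJ)/def2-SVP in the gas phase was 4.7 kcal/mol too low.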